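`CC[C:8]#[N+:2][CH2-:4].C[CH:6]=[O:9]>>CC[C:8]1=[N:2][CH2:4][O:9][C@H:6]1C`

`CC[C:8]#[N+:2][CH2-:4].[CH2:6]=[O:9]>>CC[C:8]1=[N:2][CH2:4][O:9][CH2:6]1`

The two reactions shown share their class: either one, taken from left to right as drawn, is a 1,3-dipolar cycloaddition of a nitrile ylide to a carbonyl group.

A single group separates the two drawings: the methyl member has a methyl group on C6 where the hydrogen member has a hydrogen atom. On the left-hand side of each reaction stand two separate molecules: the nitrile ylide, with a positive formal charge on N2 and a negative one on C4, and a carbonyl compound with its double bond between C6 and O9. On the right-hand side stands one molecule, an uncharged five-membered ring of C8, N2, C4, O9 and C6. In both reactions the right-hand side has two bonds that the left-hand side lacks, C8-C6 and C4-O9; C6-O9 drops to a single bond, and the carbon-nitrogen triple bond appears as a double bond in the ring. The changed group sits directly on C6, an atom whose bonds change: on the carbonyl carbon at the left, on the ring carbon bonded to C8 and O9 at the right.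

Two reaction energies within 1.0 kcal/mol of each other are too close to call; otherwise the more negative one is named as the lower; structures are not part of the comparison: reactants and products are the gas-phase ones in both media; a reaction energy is, for both members, the difference between the separate, relaxed molecules of the two sides, left-hand side subtracted from right-hand side; the level B3LYP-D3(BJ)/def2-SVP and electronic energy are common to the four reaction energies.

In the gas phase the reaction energy of the methyl member is -56.8 kcal/mol and that of the hydrogen member -61.6 kcal/mol; the two differ by 4.8 kcal/mol, with the hydrogen member the lower.

In a conductor-like polarizable continuum model of acetonitrile the methyl member shows a reaction energy of -54.6 kcal/mol, the hydrogen member one of -60.2 kcal/mol; the hydrogen member's reaction energy is the lower of the two, by 5.6 kcal/mol.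

Subtracting the methyl member's reaction energy from the hydrogen member's gives the energy of a formal exchange: the hydrogen member's reaction forwards, the methyl member's backwards.

Putting the conductor-like model of acetonitrile in place of the gas phase shifts the methyl member's reaction energy by +2.2 kcal/mol and the hydrogen member's by +1.4 kcal/mol; that takes the difference from -4.8 kcal/mol to -5.6 kcal/mol: a change of 0.8 kcal/mol.

For this class the count runs over 35 pairs, which draw on 33 reactions: by size, reaction energies shift by 2.2 kcal/mol in the median and differences change by 0.3 kcal/mol; eight in ten differences change by no more than 0.6 kcal/mol; a lower member can be named in the gas phase in 25 pairs: in the conductor-like model of acetonitrile the same member is lower in 23, the other in none, and the call is too close in 2; this pair was itself counted.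

For a pair of the class that was not counted, take the difference as it stands in the gas phase and use that value in the conductor-like model of acetonitrile: eight pairs out of ten stay within 0.6 kcal/mol; of the 25 ranked pairs the ranking survives in 23; one reaction energy alone shifts by 2.2 kcal/mol in the median, at least double the 0.3 kcal/mol of a difference; the accuracy of the continuum model is not what these counts test.

The rule, applied to this pair, misses by 0.8 kcal/mol, outside the 0.6 kcal/mol allowed; the hydrogen member stays the lower member, in the gas phase and in the conductor-like model of acetonitrile.

How often such an estimate holds was counted on some computed cases of the class; for further cases it may hold less often.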